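I start where the forecaster started. The forecaster thought at once of a shift in a diene with a six-membered cyclic saddle point in the chair shape. I keep that thought and read the structures myself.

The reactant is `C[C@@:6]([N+](=O)[O-])([CH2:5][CH:1]=[CH2:4])[CH:3]=[CH2:9]`. C6 carries four carbon or nitrogen neighbours: a methyl group, the nitro group, the methylene C5 and the vinyl carbon C3. C5 leads on to C1, and C1 is double-bonded to the end carbon C4. C3 is double-bonded to the end carbon C9. The product is `C/[C:6]([N+](=O)[O-])=[CH:3]/[CH2:9][CH2:4][CH:1]=[CH2:5]`. There C4-C9 is a new bond. C5-C6 is lost. C1-C5 rises to a double bond. C6-C3 rises to a double bond as well, and it now stands next to the nitro group. C4-C1 drops to a single bond. C3-C9 drops to a single bond. Six atoms take part: C4, C1, C5, C6, C3, C9.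

Now the forecaster's reasoning, step by step. The forecaster reasoned that the nitro group on C6 would stabilise whatever radical-like or anion-like character develops there as C5-C6 stretches. It reasoned that a substituent of this kind should push the saddle point toward a dissociative geometry. The two distances were expected to be unequal, and the breaking bond was expected to be the longer of the two. The forecaster judged the product to be the favoured side, since the new double bond would be conjugated with the nitro group. It thought that this drive would pull the saddle point somewhat toward the reactant. The forecaster concluded that the two pulls would balance and that the saddle point should be central. For the barrier, the forecaster argued that the weakened C5-C6 bond should bring it below that of an unsubstituted diene. It expected some cost to remain, since the two end methylenes would still have to be brought together.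

That is the reasoning. I move to the calculation and take geometry before anything else.

I ask about the new bond. The optimised saddle point has C4-C9 measuring 2.15 Å at the transition state. The forecast of 2.10 Å for C4-C9 came out 0.05 Å too short, which counts as a hit.

Next the bond at the quaternary carbon. In the same structure I find C5-C6 measuring 2.11 Å. On that distance, the forecast of 2.30 Å for C5-C6 came out 0.19 Å too long.

I want a check that this really is one saddle point of the right motion. The vibrational analysis has a single imaginary frequency of 463i cm-1. Within that mode, C4-C9 makes up 53% of the stretching of the two forming and breaking bonds in the imaginary mode, and C5-C6 makes up 47% of the stretching of the two forming and breaking bonds in the imaginary mode.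

How far have the bonds come? I need a convention for that: by bond order is meant the Wiberg bond order in the IAO basis, by charge the IAO charge, at B3LYP-D3(BJ)/def2-SVP. With it, the new bond shows a C4-C9 bond order of 0.41 at the transition state, and the old one shows a C5-C6 bond order of 0.44. As progress, C4-C9 has made 42% of its change in bond order, and C5-C6 has made 55% of its change in bond order. Then the average: the two forming and breaking bonds have made 49% of their change in bond order on average. Where the saddle point lies is the next question. The blind forecast that the transition state would be central holds: this is a central transition state.

The charges at C6 are worth one look. The calculation has C6 with a charge of 0.10 e at the reactant end of the path and then C6 with a charge of 0.06 e at the transition state.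

Energy is what remains. One convention to fix: the level is B3LYP-D3(BJ)/def2-TZVP//B3LYP-D3(BJ)/def2-SVP in the gas phase and the energies are given in free energy (low modes after Grimme, 1 atm), unless something else is named; a barrier is counted from the reactant at its lowest located minimum. The two sides of the reaction are separated by a reaction energy of -0.8 kcal/mol in free energy (low modes after Grimme, 1 atm) between the separate, relaxed molecules of the two sides at B3LYP-D3(BJ)/def2-TZVP//B3LYP-D3(BJ)/def2-SVP in the gas phase. How high is the climb? The computed profile has a barrier in free energy (low modes after Grimme, 1 atm) above the reactant at its lowest located minimum at B3LYP-D3(BJ)/def2-TZVP//B3LYP-D3(BJ)/def2-SVP in the gas phase that comes to 30.6 kcal/mol. Against this number, the blind forecast of 29.0 kcal/mol for the barrier in free energy (low modes after Grimme, 1 atm) above the reactant at its lowest located minimum at B3LYP-D3(BJ)/def2-TZVP//B3LYP-D3(BJ)/def2-SVP in the gas phase came out 1.6 kcal/mol too low, which counts as a hit. For steps of this kind the more reliable ωB97M-V/def2-TZVP puts the barrier about 7 kcal/mol higher than B3LYP-D3(BJ)/def2-TZVP does.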